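`CC(C)(C)[C:6]([SiH:8](C)C)=[O:9]`

C6 is the carbon to watch: it carries a tert-butyl group, Si8 and a double bond to O9, as in `CC(C)(C)[C:6]([SiH:8](C)C)=[O:9]>>CC(C)(C)[C:6][O:9][SiH:8](C)C`. Next door, Si8 carries one hydrogen and two methyl groups. The step drawn here, read from left to right, is a 1,2-shift of silicon from carbon to oxygen in an acylsilane. In the reactant, silicon sits directly on the carbonyl carbon, and O9 has C6 as its single neighbour. Neither side carries a formal charge. Si8-O9 forms and Si8-C6 breaks. C6-O9 drops to a single bond. The product has the chain Si8, O9, C6. C6 now has two neighbours, the central carbon of the tert-butyl group and O9, and it carries no hydrogen: as drawn, a neutral carbene. O9, terminal in the reactant, bridges Si8 and C6 in the product. Every barrier is taken from the reactant at its lowest located minimum; all barriers rest on electronic energies from B3LYP-D3(BJ)/def2-SVP; the geometries are those optimised in the gas phase, and a solvent model enters by single-point energies on them. This step's barrier stands at 36.9 kcal/mol in the gas phase and at 37.3 kcal/mol in a conductor-like polarizable continuum model of toluene: a change of +0.4 kcal/mol. With 105 steps of this class counted, eight of ten shifts lie from +0.1 kcal/mol to +0.9 kcal/mol, around a median of +0.5 kcal/mol; this step is one of the counted; it lies within that span. With a further step of the class in view, the barrier in the conductor-like model of toluene is estimated as the one in the gas phase plus 0.5 kcal/mol, in most cases within 0.4 kcal/mol (so far does the span reach from its median); what the margin covers is the shift's spread among the counted steps, not a model's error; more than half of the median shift is margin here (0.4 kcal/mol of 0.5 kcal/mol): the direction carries to a further step, the size much less so. Carried out on this step, the rule gives 36.9 kcal/mol plus 0.5 kcal/mol, that is 37.4 kcal/mol; computed in the conductor-like model of toluene, the barrier is 37.3 kcal/mol, and that leaves 0.1 kcal/mol, inside the margin; without the 0.5 kcal/mol of the rule the gap is 0.4 kcal/mol.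

How often such an estimate holds was counted on some computed cases of the class; for further cases it may hold less often.

This step's gas-phase barrier is better taken from ωB97M-V/def2-TZVP, which on the same geometries gives 29.6 kcal/mol.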